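The 4-acetylphenyl member: `CC(=O)c1ccc([C:8]2=[C:3](Cl)[C:9](=[O:7])[C:1](=[O:6])[O:2]2)cc1>>CC(=O)c1ccc([C:8]([C:3](Cl)=[C:9]=[O:7])=[O:2])cc1.[C-:1]#[O+:6]`

The trimethylsilyl member: `C[Si](C)(C)[C:8]1=[C:3](Cl)[C:9](=[O:7])[C:1](=[O:6])[O:2]1>>C[Si](C)(C)[C:8]([C:3](Cl)=[C:9]=[O:7])=[O:2].[C-:1]#[O+:6]`

Read from left to right, both reactions drawn here are of one class: each is a loss of carbon monoxide from a furan-2,3-dione to an alpha-oxoketene.

The single change between the two structures is the group on C8. The 4-acetylphenyl member has a benzene ring there, joined to C8 through a ring carbon and with an acetyl group para to that link. The trimethylsilyl member has a silicon atom there, joined directly to C8 and carrying three methyl groups. The rest of the drawing is identical.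

Each reactant is a five-membered ring made of C8, C3, C9, C1 and O2. C8 and C3 share the ring's carbon-carbon double bond, C3 bears a chlorine, and C9 and C1 are adjacent carbonyl carbons with O7 and O6 outside the ring.

In both reactions two bonds break, O2-C1 and C1-C9, and no new bond forms. C1 leaves with O6 as carbon monoxide, and the ring is gone. In the open fragment, O2-C8 rises to a double bond, C3-C8 drops to a single bond and C9-C3 rises to a double bond; in the carbon monoxide, C1-O6 rises to a triple bond.

C8 is an end of neither breaking bond, but it is bonded directly to O2, an end of O2-C1. The bond from the changed group to C8 is drawn single on both sides.

The other product is the alpha-oxoketene: C8 is now a ketone carbon that keeps the changed group, C3 keeps its chlorine, and C3, C9 and O7 make up the ketene unit.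

No structure is optimised anew in the solvent model: the geometries are the gas-phase ones; either member's barrier starts from the reactant at its lowest located minimum; which barrier is the lower is said only for gaps over 1.0 kcal/mol; every barrier below is an electronic energy at B3LYP-D3(BJ)/def2-SVP.

In the gas phase the barrier is 35.0 kcal/mol for the 4-acetylphenyl member and 33.1 kcal/mol for the trimethylsilyl member: the two lie 1.9 kcal/mol apart, and the trimethylsilyl member has the lower barrier.

In a conductor-like polarizable continuum model of toluene one finds a barrier of 36.5 kcal/mol for the 4-acetylphenyl member and of 35.0 kcal/mol for the trimethylsilyl member: the trimethylsilyl member has the lower one, by 1.5 kcal/mol.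

Set against the gas phase, the conductor-like model of toluene moves the 4-acetylphenyl member's barrier by +1.5 kcal/mol and the trimethylsilyl member's by +1.9 kcal/mol: the gap (the trimethylsilyl member's barrier less the 4-acetylphenyl member's) goes from -1.9 kcal/mol to -1.5 kcal/mol and so moves by 0.4 kcal/mol.

Among 345 counted pairs that 238 reactions of the class form, the median size of a barrier's move is 1.6 kcal/mol, that of a gap's move 0.2 kcal/mol; 0.5 kcal/mol or less holds for eight of ten gaps; the order that is called in the gas phase, in 196 pairs, stands in the conductor-like model of toluene in 185, is turned round in none and is too close to call in 11; this pair is one of those counted.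

When a further pair of the class is taken up, the gap in the gas phase carries over to the conductor-like model of toluene as it is, within 0.5 kcal/mol in eight cases of ten; a barrier by itself moves by 1.6 kcal/mol in the median, at least twice as far as a gap (0.2 kcal/mol); none of these numbers says how accurate the continuum model is.

Here the gap moves by 0.4 kcal/mol and so lies within the 0.5 kcal/mol that eight of ten keep; and the order stands: the lower barrier is the trimethylsilyl member's in the gas phase and in the conductor-like model of toluene.

How often such an estimate holds was counted on some computed cases of the class; for further cases it may hold less often.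

Outside that comparison, on the same geometries, the more reliable ωB97M-V/def2-TZVP gives gas-phase barriers of 32.6 kcal/mol for the 4-acetylphenyl member and 33.9 kcal/mol for the trimethylsilyl member. By those values the 4-acetylphenyl member has the lower barrier, the reverse of the order found above. In toluene, by the same solvent shifts as above, they become 34.1 kcal/mol for the 4-acetylphenyl member and 35.8 kcal/mol for the trimethylsilyl member, so there the 4-acetylphenyl member has the lower barrier, the reverse of the order found above.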